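Bonds to make and break, by atom label, read straight off the drawing: `[BH3-:1][NH3+:5].COC[C:4](C1CCC1)=[O:8]>>[BH2:1][NH2:5].COC[C@H:4](C1CCC1)[OH:8]`. The step drawn here, read from left to right, is a transfer of two hydrogens from an amine borane to a carbonyl group. Two bonds form, H5-O8 and H1-C4, and two break, H5-N5 and B1-H1. The amine borane is `[BH3-:1][NH3+:5]`: B1 is bonded to N5, B1 carries three hydrogens, H1 among them, and N5 carries three, H5 among them, with a formal minus on boron and a formal plus on nitrogen. The ketone is `COC[C:4](C1CCC1)=[O:8]`: C4 is double-bonded to O8, and its other two substituents are a cyclobutyl ring of four carbons and a methoxymethyl group, whose ether oxygen stands one carbon away from C4. H5 leaves N5 and passes to O8; H1 leaves B1 and passes to C4. C4-O8 drops to a single bond. In the alcohol `COC[C@@H:4]([OH:8])C1CCC1`, C4 bears four different substituents and is drawn with one defined configuration. The other product, `[BH2:1][NH2:5]`, has two hydrogens on B1, two on N5 and no formal charges. Barriers are heights above the separated molecules; the level is B3LYP-D3(BJ)/def2-SVP throughout, and the kind of energy is electronic; a solvent model enters by single points alone, on the geometries optimised in the gas phase. This step's barrier is 9.1 kcal/mol in a conductor-like polarizable continuum model of acetonitrile and 10.5 kcal/mol in the SMD (solvation model based on density) continuum model of acetonitrile; the shift with the change of model is +1.4 kcal/mol. With 292 steps of this class counted, the same change of model shifts the barrier by +1.4 kcal/mol in the median, and by +1.1 kcal/mol to +1.6 kcal/mol in eight of ten; this step, itself counted, lies within that span. For a further step that belongs to this class, the class's rule gives that step's barrier in the SMD model of acetonitrile as the one in the conductor-like model of acetonitrile plus 1.4 kcal/mol; the margin on that is 0.3 kcal/mol (so far does the span reach from its median); the margin takes up the spread of the shift: how near a continuum model comes to a real solvent is another matter. For the step at hand, 9.1 kcal/mol plus 1.4 kcal/mol gives 10.5 kcal/mol, the very value computed in the SMD model of acetonitrile, to the tenth; without the 1.4 kcal/mol of the rule the gap is 1.4 kcal/mol.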